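The question: how high is the barrier of the step `N[CH:8]=[CH2:6].C=C[C:5](C)([OH:4])[NH2:2]>>[H]/[N:2]=[C:5](\C)C=C.N[CH:8]([OH:4])[CH3:6]`, and what does its transition state look like?

The forecaster could see the structures, the bonds that change, the level and the medium, and it could see no number of the calculation. Partner A is `C=C[C:5](C)([NH2:2])[OH:4]`, which bears N2, H2, O4 and C5, and partner B is `[CH2:6]=[CH:8]N`, which bears C6 and C8. C5 carries O4, N2, a methyl group and a vinyl group, and C8 carries an amino group and is double-bonded to C6. Two bonds form, C6-H2 and C8-O4, and two break, H2-N2 and O4-C5. C5-N2 rises to a double bond and C8-C6 drops to a single bond. The reacting atoms H2, N2, C5, O4, C8 and C6 form a ring of six atoms at the transition state.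

The forecaster reasoned that moving a hydroxyl group between two carbons in a cyclic arrangement should be costly. It reasoned that one carbon-oxygen bond would be substantially broken while the new one would be only partly formed. The two heavy-atom motions would also be coupled to a hydrogen shift. The forecaster expected a barrier above those of simple proton transfers. Conjugation of the new imine with the vinyl group and the donor character of partner B should moderate that cost somewhat. The forecaster judged the reaction close to thermoneutral, so it expected a transition state roughly midway. H2 should be shared nearly equally between N2 and C6, with H2-N2 slightly shorter than C6-H2.

Now the calculation. Energies are given in electronic energy at ωB97M-V/def2-TZVP//B3LYP-D3(BJ)/def2-SVP in the gas phase, unless something else is named, and a barrier is counted from the separated molecules. The path runs in one stage, through a saddle point with a single imaginary frequency of 890i cm-1. For that saddle point, the barrier in electronic energy above the separated molecules in the gas phase, always with the saddle point and the minima on both sides as optimised at B3LYP-D3(BJ)/def2-SVP, comes to 42.2 kcal/mol at B3LYP-D3(BJ)/def2-SVP, 54.9 kcal/mol at M06-2X/def2-TZVP and 52.1 kcal/mol at ωB97M-V/def2-TZVP. The blind forecast of 38.0 kcal/mol for the barrier in electronic energy above the separated molecules at ωB97M-V/def2-TZVP//B3LYP-D3(BJ)/def2-SVP in the gas phase lies 14.1 kcal/mol under the calculated value.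

Next come the two bonds to H2. The optimised structure has a C6-H2 distance of 1.27 Å at the transition state, beside a C6-H2 distance of 1.10 Å at the product end of the path. The blind forecast of 1.42 Å for C6-H2 at the transition state is 0.15 Å longer than the calculated value. On the nitrogen side, the computed saddle point has an H2-N2 distance of 1.46 Å, beside an H2-N2 distance of 1.02 Å at the reactant end of the path. The blind forecast of 1.28 Å for H2-N2 at the transition state is 0.18 Å shorter than the calculated value.

The oxygen is the other moving centre. Toward C5 the structure shows an O4-C5 distance of 1.95 Å, beside an O4-C5 distance of 1.45 Å at the reactant end of the path. Toward C8 it shows a C8-O4 distance of 2.23 Å at the transition state, beside a C8-O4 distance of 1.44 Å at the product end of the path. Turning to the imaginary mode, of the stretching of the four forming and breaking bonds in the imaginary mode, H2-N2 makes up 52%, and of the stretching of the four forming and breaking bonds in the imaginary mode, C6-H2 makes up 43%. Along the path H2-N2 and C6-H2 change together.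

How far has each bond come? The charges are IAO charges and the bond orders are of Wiberg's kind, in the IAO basis, at B3LYP-D3(BJ)/def2-SVP. On the forming side, the bond order of C8-O4 at the transition state, 0.23, is smaller than that of C6-H2, 0.55. On the breaking side, the bond order of H2-N2 at the transition state, 0.33, and that of O4-C5, 0.37, are about the same. The two bonds that change order show a C5-N2 bond order of 1.49 at the transition state and a C8-C6 bond order of 1.25. At O4 the calculation has -0.56 e on O4 at the reactant end of the path, then -0.74 e on O4 at the transition state. C8 has -0.01 e on C8 at the reactant end of the path, then 0.17 e on C8 at the transition state. Between the partners, the gap from the HOMO of partner A to the LUMO of partner B at B3LYP-D3(BJ)/def2-SVP, 7.9 eV, is larger than the gap from the HOMO of partner B to the LUMO of partner A at B3LYP-D3(BJ)/def2-SVP, 5.8 eV. Partner B has given up 0.28 e of charge at the transition state.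

At the transition state, H2-N2 is further along than C8-O4, and at the transition state, C8-O4 is less advanced than C6-H2. In figures, C6-H2 stands at 58% of its change in bond order at the transition state, and C8-O4 stands at 25% of its change in bond order. Likewise, H2-N2 stands at 64% of its change in bond order, and O4-C5 stands at 58% of its change in bond order. The four forming and breaking bonds have made 51% of their change in bond order on average. On the position of the saddle point, the blind forecast that the transition state would be central holds: this is a central transition state.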